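`O=[C:3]=[C:1](Cl)Cl.C[Si](C)(C)[C:5]#[C:9]S(C)(=O)=O`

Two chlorine atoms sit on C1 of the ketene `O=[C:3]=[C:1](Cl)Cl`, whose other carbon, C3, carries the oxygen; a trimethylsilyl group sits on C5 and a methylsulfonyl group on C9 of the alkyne `C[Si](C)(C)[C:5]#[C:9]S(C)(=O)=O`. The product side holds one molecule, `C[Si](C)(C)[C:5]1=[C:9](S(C)(=O)=O)[C:1](Cl)(Cl)[C:3]1=O`. As drawn, from left to right, this step is a [2+2] cycloaddition of a ketene with an alkyne to a cyclobutenone. A second start with the sulfonyl group turned by a quarter turn about its bond to the alkyne carbon fell back into the same saddle point (b3lyp-d3bj with def2-svp), so no second one was found, and only this one turn was tried. In the ketene, C1 and C3 are joined by a double bond, and C3 has a second double bond, to oxygen. In the alkyne, C5 and C9 are joined by a triple bond. Silicon is the atom bonded to C5 and bears three methyl groups; sulfur is the atom bonded to C9 and bears one methyl group and two oxygen atoms. On the product side, two new bonds link the partners. C1-C9 forms, joining the carbon that bears both chlorine atoms to the alkyne carbon that bears sulfur. C3-C5 forms, joining the carbon that bears oxygen to the alkyne carbon that bears silicon. No bond breaks as drawn. C1-C3 drops to a single bond. C5-C9, a triple bond in the alkyne, stands as a double bond in the product. The ring of the product has four members, all of them carbon. C1 has four single bonds in the product: two to chlorine, one to C3 and one to C9. C3 is the ketone carbon of the ring, bonded to C1 and C5. Reaction energies are differences between the separate, relaxed molecules of the two sides; the geometries come from B3LYP-D3(BJ)/def2-SVP and stay the same at both levels; the energies are electronic, in the gas phase. This step's reaction energy is -60.3 kcal/mol at B3LYP-D3(BJ)/def2-SVP and -48.2 kcal/mol at B3LYP-D3(BJ)/def2-TZVP, a shift of +12.1 kcal/mol. For this class (108 counted steps), the median shift is +7.3 kcal/mol and eight of ten fall between +6.0 kcal/mol and +9.0 kcal/mol; this step, not one of those counted, lies over that span. With a further step of this class in hand, add 7.3 kcal/mol to the value at B3LYP-D3(BJ)/def2-SVP, and the result estimates that step's reaction energy at B3LYP-D3(BJ)/def2-TZVP, allowing 1.7 kcal/mol, as far as that span reaches from the median; it is the shift's spread that the margin measures: how near either level comes to the true value is another matter. Applied to this step, the rule turns -60.3 kcal/mol into -53.0 kcal/mol (plus 7.3 kcal/mol), where B3LYP-D3(BJ)/def2-TZVP gives -48.2 kcal/mol; the difference, 4.8 kcal/mol, is outside the margin; without the median shift the two values lie 12.1 kcal/mol apart.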